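In `C=[C:7]([N:8](C)[N:1]=O)[CH2:3]C` the carbon C7 carries three things: a terminal methylene group through a double bond, the ethyl group through its methylene carbon C3, and the nitrogen N8. N8 in turn bears a methyl group and the nitroso nitrogen N1, which is doubly bonded to oxygen.

What has to happen to reach `C[CH2:3][N:1]=O` and `C=[C:7]=[N:8]C`? The ethyl group leaves C7 and ends up on N1, and the nitroso group leaves N8. In bond terms, C3-N1 forms, C3-C7 breaks and N8-N1 breaks. In the drawn product C7 holds two double bonds, one to the methylene group and one to N8.

Which atoms take part at the saddle point? C3, C7, N8 and N1 are the reacting atoms, and at the saddle point they form a ring of four atoms. The saddle point and the minima on both sides were optimised at B3LYP-D3(BJ)/def2-SVP in the gas phase.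

How high is the barrier of this step, and how does the number depend on the level chosen for the energy? A convention comes before any value: barriers are counted from the minimum at the reactant end of the path; unless something else is named they are given in electronic energy, in the gas phase, at B3LYP-D3(BJ)/def2-SVP.

What do the four levels give for the barrier? In the calculation, with the saddle point and the minima on both sides kept as optimised at B3LYP-D3(BJ)/def2-SVP, the barrier in electronic energy above the minimum at the reactant end of the path in the gas phase comes to 82.8 kcal/mol at B3LYP-D3(BJ)/def2-SVP, 83.0 kcal/mol at B3LYP/def2-SVP, 89.5 kcal/mol at M06-2X/def2-TZVP and 88.5 kcal/mol at ωB97M-V/def2-TZVP.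

What about the energy of the step as a whole? The geometry's own level yields a 30.9 kcal/mol reaction energy in electronic energy between the minima at the two ends of the path at B3LYP-D3(BJ)/def2-SVP in the gas phase. Leaving out the dispersion term yields a 28.3 kcal/mol reaction energy in electronic energy between the minima at the two ends of the path at B3LYP/def2-SVP//B3LYP-D3(BJ)/def2-SVP in the gas phase. The next level has a 26.9 kcal/mol reaction energy in electronic energy between the minima at the two ends of the path at M06-2X/def2-TZVP//B3LYP-D3(BJ)/def2-SVP in the gas phase, and the remaining one has a 27.2 kcal/mol reaction energy in electronic energy between the minima at the two ends of the path at ωB97M-V/def2-TZVP//B3LYP-D3(BJ)/def2-SVP in the gas phase.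

How does each barrier stand against that of the geometry's own level? For the dispersion term, at B3LYP-D3(BJ)/def2-SVP, in electronic energy, the D3(BJ) dispersion term moves the barrier, counted from the minimum at the reactant end of the path, by 0.1 kcal/mol, which counts as about the same. Next, in electronic energy in the gas phase, the change from B3LYP-D3(BJ)/def2-SVP to M06-2X/def2-TZVP//B3LYP-D3(BJ)/def2-SVP raises the barrier, counted from the minimum at the reactant end of the path, by 6.7 kcal/mol. Finally, in electronic energy in the gas phase, the change from B3LYP-D3(BJ)/def2-SVP to ωB97M-V/def2-TZVP//B3LYP-D3(BJ)/def2-SVP raises the barrier, counted from the minimum at the reactant end of the path, by 5.7 kcal/mol.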